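`COC(=O)[C:3](COC/[CH:4]=[CH:6]/[CH:2]=[CH2:8])=[CH2:1]`

Each reacting atom can be placed from the drawing alone. C3 carries the methyl ester group and is double-bonded to C1, a bare methylene end. C3 and C4 are linked through a methylene group, the ether oxygen and a second methylene group, a tether of three atoms. C4 carries a hydrogen and is double-bonded to C6. C6 is joined to C2, and C2 is double-bonded to C8, a methylene end at the far terminus of the chain. The step as drawn is `COC(=O)[C:3](COC/[CH:4]=[CH:6]/[CH:2]=[CH2:8])=[CH2:1]>>COC(=O)[C@:3]12COC[C@H:4]1[CH:6]=[CH:2][CH2:8][CH2:1]2`.

The step drawn here, read from left to right, is an intramolecular Diels-Alder reaction.

Two bonds form, C8-C1 and C4-C3. C2-C6 rises to a double bond, while C8-C2, C6-C4 and C1-C3 each drop to a single bond. The drawn product has a six-membered carbocycle fused to a five-membered ring that holds the ether oxygen. The transition state discussed here is the cis one, with the ester carbonyl group s-cis to the C1-C3 double bond.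

From the structures alone, one would expect the ester group on C3 to speed the addition. The forecaster reasoned that C8-C1 would change before C4-C3, since orbital coefficients should favour the unsubstituted end C1. It thought the three-atom tether would cost something at the saddle point without barring the closure, and it judged the barrier from what activated intramolecular additions should need. The forecaster reasoned that both bonds would change in one stage through a single saddle. The forecaster judged that the transition state would be early, given the energy to be released in turning two pi bonds into two sigma bonds.

For the energies that follow, unless something else is named, barriers are counted from the minimum at the reactant end of the path and given in electronic energy, in the gas phase, at B3LYP-D3(BJ)/def2-SVP. Throughout, charges are IAO charges and bond orders are Wiberg bond orders in the IAO basis.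

Where does the transition state lie? The transition state lies at 41% of the stretch of the path in which the bonds change. The pairs to watch there are C8-C1 and C4-C3: once 41% of the stretch of the path in which the bonds change lies behind, the electronic energy at B3LYP-D3(BJ)/def2-SVP in the gas phase has come to 15.3 kcal/mol above the minimum at the reactant end of the path; C8-C1 measures 2.13 Å (bond order 0.42), C4-C3 measures 2.39 Å (0.25).

How high is the saddle point? The calculation gives a barrier of 20.0 kcal/mol at ωB97M-V/def2-TZVP//B3LYP-D3(BJ)/def2-SVP in the gas phase, in electronic energy, above the minimum at the reactant end of the path. The path itself has a barrier of 15.3 kcal/mol at B3LYP-D3(BJ)/def2-SVP in the gas phase, in electronic energy, above the minimum at the reactant end of the path. The blind forecast of 23.0 kcal/mol for the barrier in electronic energy above the minimum at the reactant end of the path at B3LYP-D3(BJ)/def2-SVP in the gas phase proved 7.7 kcal/mol too high.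

As to the place of the saddle point, the blind forecast that the transition state would be early holds: judged by how far the bond changes have come at the transition state, 34% on average (under 40% early, over 60% late), the transition state is early; the per cent of the stretch says where it lies on the way, which is another measure.

And the sequence of C8-C1 and C4-C3? The blind forecast that C8-C1 would change before C4-C3 along the path has the numbers leaning in its favour: they put C8-C1 ahead, though not by enough on every measure for a firm call. The forecast that the path would run in one stage holds: along the path the bonds change in one stage.

The same two bonds, C8-C1 and C4-C3, come up again at the next point told here. Once 73% of the stretch of the path in which the bonds change lies behind, the electronic energy at B3LYP-D3(BJ)/def2-SVP in the gas phase has come to 4.5 kcal/mol below the minimum at the reactant end of the path; C8-C1 measures 1.69 Å (bond order 0.91), C4-C3 measures 2.07 Å (0.67).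

The point at 73% of that stretch is not the path's end: its energy stands 33.4 kcal/mol above the minimum at the product end of the path. The step has a reaction energy of -37.9 kcal/mol at B3LYP-D3(BJ)/def2-SVP in the gas phase, in electronic energy, between the minima at the two ends of the path.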